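Start with what you can read off the drawing. Here is one partner, `C1CC[CH:8]=[N+:6]([O-:5])C1`: a ring of six atoms, five carbons and one nitrogen. What sits on N6? O5 does, with a formal minus charge, while N6 itself carries a formal plus charge. N6 is double-bonded to C8, and C8 holds one hydrogen and a methylene group of the ring. On its other side N6 has another methylene group of the ring. Now the other partner, `CS(=O)(=O)[C:9]#[N:7]`. Here N7 is triple-bonded to C9, and C9 is joined to a sulfur that carries two oxygens and a methyl group. N7 has nothing else attached.

Put the two side by side and the step as drawn reads `C1CC[CH:8]=[N+:6]([O-:5])C1.CS(=O)(=O)[C:9]#[N:7]>>CS(=O)(=O)[C:9]1=[N:7][C@H:8]2CCCC[N:6]2[O:5]1`. As drawn, from left to right, this step is a 1,3-dipolar cycloaddition of a nitrone to a cyano group.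

Read across the arrow, atom by atom. Two bonds form, C8-N7 and O5-C9. C8-N6 drops to a single bond, and N7-C9 drops to a double bond. C8 now holds N6, N7, its hydrogen and the methylene group. C9 now holds O5, N7 and the sulfur. The product has a ring of five atoms fused to the ring of six.

You need two conventions for what comes next. What follows is electronic energy at B3LYP-D3(BJ)/def2-SVP in the gas phase, with each barrier counted from the complex of the two partners, wherever nothing else is named. The bond orders are of Wiberg's kind, in the IAO basis and the charges are IAO charges. The path runs in one stage.

Take C8-N7 and O5-C9 as the two bonds to watch. In the calculation, at 26% of the stretch of the path in which the bonds change, the electronic energy at B3LYP-D3(BJ)/def2-SVP in the gas phase is 8.5 kcal/mol above the complex of the two partners, with C8-N7 at 2.39 Å (bond order 0.13), O5-C9 at 2.02 Å (0.26).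

Where does the transition state lie? The transition state comes at 48% of the stretch of the path in which the bonds change. And how far have the bond changes come there? Judged by how far the bond changes have come at the transition state, 42% on average (under 40% early, over 60% late), the transition state is central; the per cent of the stretch says where it lies on the way, which is another measure.

How high is the barrier? The calculation gives a 13.3 kcal/mol barrier at B3LYP-D3(BJ)/def2-SVP in the gas phase, in electronic energy, above the complex of the two partners. Right beside it stands a 14.1 kcal/mol barrier at ωB97M-V/def2-TZVP//B3LYP-D3(BJ)/def2-SVP in the gas phase, in electronic energy, above the complex of the two partners.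

What do C8-N7 and O5-C9 look like at the transition state? At 48% of the stretch of the path in which the bonds change, the electronic energy at B3LYP-D3(BJ)/def2-SVP in the gas phase is 13.3 kcal/mol above the complex of the two partners, with C8-N7 at 2.16 Å (bond order 0.34), O5-C9 at 1.69 Å (0.57).

Go on past the top and look at C8-N7 and O5-C9 again. On the computed path, at 97% of that stretch the energy is -5.6 kcal/mol, with C8-N7 at 1.52 Å (bond order 0.92), O5-C9 at 1.37 Å (1.02).

From the point at 97% of that stretch the energy has 10.3 kcal/mol yet to fall to the minimum at the product end of the path. For the step as a whole, you have a -15.9 kcal/mol reaction energy at B3LYP-D3(BJ)/def2-SVP in the gas phase, in electronic energy, between the minima at the two ends of the path.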